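I start where the forecaster started, with nothing but the drawing: `COC(=O)[C@H:9]([CH3:3])[N+:7](C)(C)[O-:4]`. The forecaster thought at once of a syn elimination run inside one molecule. I can read the pieces of that off the structure. N7 carries a formal positive charge, two methyl groups and the oxide oxygen O4. C9 is bonded to N7, to the ester group and to the methyl carbon C3. H3 sits on C3. The atoms O4, N7, C9, C3 and H3 are the ones that count.

What must change? H3-O4 forms. H3-C3 breaks. C9-N7 breaks. The products are `C=CC(=O)OC` and `CN(C)O`.

Now the forecaster's reasoning toward its guesses. The forecaster pictured all of these changes happening in one step, with the reacting atoms closed into a ring. It reasoned that charge separation would stay small along the way. The forecaster argued that the ester group should help the carbon next to it only a little, since the hydrogen leaves from C3 and from no other carbon. In the forecaster's view the ester group would mainly weaken the link from C9 to nitrogen and would conjugate with the alkene as it appears. The forecaster judged the case to be an ordinary member of its family, and it reasoned that such eliminations should need only gentle heating. From that it inferred its figure for the barrier without any solvent to assist.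

On geometry the forecaster expected the hydrogen to sit roughly midway between carbon and oxygen. It mistook the oxygen for the stronger base, though an amine oxide is far less basic than an alkyl carbanion, and so thought the oxygen should pull H3 somewhat to its own side. The forecaster concluded that the transition state would be central.

That is the forecast. I commit to it as stated and move on to the computed path.

Geometry comes before energy. I look at the hydrogen and its carbon. The starting minimum has an H3-C3 distance of 1.10 Å at the reactant end of the path. The optimised saddle point has an H3-C3 distance of 1.31 Å at the transition state. On this bond, the forecast of 1.35 Å for H3-C3 was 0.04 Å too long, which counts as a hit.

Next the other side of the hydrogen. The same structure shows an H3-O4 distance of 1.30 Å. The forecast of 1.25 Å for H3-O4 was 0.05 Å too short, which counts as a hit. When the transfer is over, the hydroxylamine has an H3-O4 distance of 0.97 Å at the product end of the path.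

Then the bond to nitrogen. I find a C9-N7 distance of 1.58 Å at the reactant end of the path, and afterwards a C9-N7 distance of 2.21 Å at the transition state. The four atoms of the eliminating unit define an angle H3-C3-C9-N7 of -2° at the transition state. In this transition state the ester carbonyl group is s-trans to the forming C3-C9 double bond.

What moves at the saddle point? The structure has a single imaginary frequency of 973i cm-1. In that mode, of the stretching of the three forming and breaking bonds in the imaginary mode, H3-O4 makes up 55%, and of the stretching of the three forming and breaking bonds in the imaginary mode, H3-C3 makes up 45%. For the third bond, of the stretching of the three forming and breaking bonds in the imaginary mode, C9-N7 makes up 0%.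

How far has each bond come? A convention is needed here: by bond order is meant the Wiberg bond order in the IAO basis, by charge the IAO charge, at B3LYP-D3(BJ)/def2-SVP. With that fixed, H3-O4 has made 46% of its change in bond order at the transition state, and H3-C3 has made 48% of its change in bond order. For the nitrogen bond, C9-N7 has made 64% of its change in bond order. The carbon pair shows a bond order of 1.35 for C3-C9. Over the set, the three forming and breaking bonds have made 52% of their change in bond order on average. Where that places the saddle point along the path: the blind forecast that the transition state would be central holds: the transition state is central.

I check the charge on the oxide too. The calculation has O4 with a charge of -0.69 e at the reactant end of the path, then O4 with a charge of -0.44 e at the transition state. For its neighbour it has N7 with a charge of 0.29 e at the reactant end of the path, then N7 with a charge of 0.12 e at the transition state.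

Only now the energies. A word on conventions: unless something else is named, an energy here is a free energy (harmonic, 1 atm) at ωB97M-V/def2-TZVP on geometries from B3LYP-D3(BJ)/def2-SVP in the gas phase, and a barrier is counted from the minimum at the reactant end of the path. The two ends of the path are separated by a reaction energy in free energy (harmonic, 1 atm) between the minima at the two ends of the path at ωB97M-V/def2-TZVP//B3LYP-D3(BJ)/def2-SVP in the gas phase that comes to -5.7 kcal/mol. The climb to the saddle point comes out as an 18.8 kcal/mol barrier in free energy (harmonic, 1 atm) above the minimum at the reactant end of the path at ωB97M-V/def2-TZVP//B3LYP-D3(BJ)/def2-SVP in the gas phase. Against that number, the blind forecast of 27.0 kcal/mol for the barrier in free energy (harmonic, 1 atm) above the minimum at the reactant end of the path at ωB97M-V/def2-TZVP//B3LYP-D3(BJ)/def2-SVP in the gas phase was 8.2 kcal/mol too high.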